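A: The forecaster could see the structures, the bonds that change, the level, the medium and what was asked. It could see no number of the calculation.

B: Then start where it started. What is drawn?

A: The step as drawn is `COC[C:8](COC)([C:9](=[O:3])[O-:6])[N+:1](=O)[O-]>>COC[C:8](COC)=[N+:1]([O-])[O-].[C:9](=[O:3])=[O:6]`. C8 carries the two methoxymethyl groups, the nitro nitrogen N1 and the carboxylate carbon C9. C9-C8 breaks, and C9 leaves with O3 and O6 as carbon dioxide. The step drawn here, read from left to right, is a loss of carbon dioxide from a nitroacetate anion.

B: What did the forecaster make of the electrons?

A: The forecaster reasoned that the electron pair of C9-C8 would stay on C8 as the bond stretched. It thought the nitro group would take up that pair and that C8 would become trigonal.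

B: And the height of the climb?

A: The forecaster judged that the nitro group would lower the barrier sharply by turning a bare carbanion on C8 into a delocalized nitronate. It expected the departure of carbon dioxide to be strongly driven once the bond was well stretched. The forecaster thought the two methoxymethyl groups would add a small further push. It assumed that the medium would treat the charge of the two anions about equally and would neither add to the barrier nor remove much from it.

B: Where should the saddle point lie on that picture?

A: The forecaster pictured the electrons moving into the nitro group as the bond lengthened. It expected the saddle point roughly midway along the path, with the bond stretched appreciably, with carbon dioxide not yet linear and with the nitronate not yet planar.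

B: Now the calculation. On what footing does it stand?

A: The level is ωB97M-V/def2-TZVP//B3LYP-D3(BJ)/ma-def2-SVP (with p functions on hydrogen) in a conductor-like polarizable continuum model of water, the energies are given in free energy (low modes after Grimme, 1 atm) and a barrier is counted from the minimum at the reactant end of the path, unless something else is named; the geometries were optimised in that medium too.

B: Does the path hold an intermediate?

A: The path has a single stage.

B: What separates its two ends?

A: The step carries a 3.9 kcal/mol reaction energy at ωB97M-V/def2-TZVP//B3LYP-D3(BJ)/ma-def2-SVP (with p functions on hydrogen) in a conductor-like polarizable continuum model of water, in free energy (low modes after Grimme, 1 atm), between the minima at the two ends of the path.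

B: How high is the climb?

A: The calculation gives a barrier of 13.2 kcal/mol at ωB97M-V/def2-TZVP//B3LYP-D3(BJ)/ma-def2-SVP (with p functions on hydrogen) in a conductor-like polarizable continuum model of water, in free energy (low modes after Grimme, 1 atm), above the minimum at the reactant end of the path. The blind forecast of 21.0 kcal/mol for the barrier in free energy (low modes after Grimme, 1 atm) above the minimum at the reactant end of the path at ωB97M-V/def2-TZVP//B3LYP-D3(BJ)/ma-def2-SVP (with p functions on hydrogen) in a conductor-like polarizable continuum model of water came out 7.8 kcal/mol too high.

B: What happens to the breaking bond on the way up?

A: The optimised structures show a C9-C8 distance of 1.60 Å at the reactant end of the path and a C9-C8 distance of 2.26 Å at the transition state. On the stretch of this bond, the forecast of 2.15 Å for C9-C8 came out 0.11 Å too short, which counts as a hit.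

B: How do the two carbons share the charge?

A: The charges are IAO charges and the bond orders are of Wiberg's kind, in the IAO basis, at B3LYP-D3(BJ)/ma-def2-SVP (with p functions on hydrogen). C8 has a charge of 0.00 e on C8 at the reactant end of the path and a charge of -0.09 e on C8 at the transition state. The carbon that departs has a charge of 0.52 e on C9 at the reactant end of the path and a charge of 0.62 e on C9 at the transition state.

B: And how far have the bonds come at the saddle point?

A: The computed structure has a bond order of 0.23 for C9-C8, beside a bond order of 1.79 for O6-C9 and a bond order of 1.79 for C9-O3. Toward the nitro group there stands a bond order of 1.23 for C8-N1. C9-C8 has covered 72% of the way to its product bond order.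

B: Where does that put the saddle point on the path?

A: The blind forecast that the transition state would be central does not hold: the transition state is late.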